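Start with what the drawing fixes. In `C[NH:2][C:9]#N` the nitrogen N2 carries a methyl group and the cyano carbon C9. In `[CH2:7]=[N:6]CN` the methylene end C7 is double-bonded to N6, and N6 carries an aminomethyl group. The product `C[NH:2][CH2:7][N:6]([C:9]#N)CN` has C7 joined to N2 and C9 joined to N6. So the cyano group passes from one nitrogen to the other: C7-N2 forms, N6-C9 forms, N2-C9 breaks, and C7-N6 drops to a single bond. At the saddle point the reacting atoms form a ring of four atoms.

That saddle point and the minima on both sides were optimised at B3LYP-D3(BJ)/def2-SVP, and each other level here is a single point on those geometries. What has to be known, then? How high is the barrier at the geometry's own level, what does each other level give, and how far does each figure stand from the first?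

The level is B3LYP-D3(BJ)/def2-SVP in the gas phase and the energies are given in electronic energy, unless something else is named; a barrier is counted from the separated molecules. For this passage of the cyano group the calculation finds a barrier in electronic energy above the separated molecules at B3LYP-D3(BJ)/def2-SVP in the gas phase that comes to 43.8 kcal/mol. What do the same structures give at another level? The next single point brings a barrier in electronic energy above the separated molecules at B3LYP/def2-SVP//B3LYP-D3(BJ)/def2-SVP in the gas phase that comes to 50.7 kcal/mol. Another name on the same geometries provides a barrier in electronic energy above the separated molecules at M06-2X/def2-TZVP//B3LYP-D3(BJ)/def2-SVP in the gas phase that comes to 50.8 kcal/mol. One level remains to be asked, and there the calculation has a barrier in electronic energy above the separated molecules at ωB97M-V/def2-TZVP//B3LYP-D3(BJ)/def2-SVP in the gas phase that comes to 50.4 kcal/mol.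

Now the gaps, each taken against the geometry's own level. What does the dispersion term contribute? At B3LYP-D3(BJ)/def2-SVP, in electronic energy, the D3(BJ) dispersion term lowers the barrier, counted from the separated molecules, by 6.9 kcal/mol. Which way does the shift go for the next level, and by how much? In electronic energy in the gas phase, the change from B3LYP-D3(BJ)/def2-SVP to M06-2X/def2-TZVP//B3LYP-D3(BJ)/def2-SVP raises the barrier, counted from the separated molecules, by 7.0 kcal/mol. And for the last level? In electronic energy in the gas phase, the change from B3LYP-D3(BJ)/def2-SVP to ωB97M-V/def2-TZVP//B3LYP-D3(BJ)/def2-SVP raises the barrier, counted from the separated molecules, by 6.5 kcal/mol.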